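Question: for the step `O=[N+]([O-])c1ccc(-c2ccc[c:1]([C:8](=O)[N:5]=[N+:3]=[N-:7])c2)cc1>>[N:7]#[N:3].O=[N+]([O-])c1ccc(-c2ccc[c:1]([N:5]=[C:8]=O)c2)cc1`, how high is the barrier, and what does the transition state look like?

The forecaster could see the structures, the bonds that change, the level and the medium; it could see no number of the calculation. The drawing itself shows the following. Ring carbon C1 carries a carbonyl group, and the carbonyl carbon C8 also bears the azide chain, with N5 bound to C8, N3 in the middle and N7 at the end. A second benzene ring, with a nitro group para to the ring junction, stands meta to C1. One bond forms and two break: C1-N5 forms, C1-C8 breaks and N5-N3 breaks. C8-N5 rises to a double bond, N3-N7 rises to a triple bond, and N3 and N7 leave as dinitrogen.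

As drawn, from left to right, this step is a Curtius rearrangement.

From these structures one would expect the aryl ring to move readily. The forecaster reasoned that the ring could push electron density toward the nitrogen as dinitrogen departed. It judged the nitro group on the distant ring too remote to weigh much on this shift. The forecaster argued that the carbonyl oxygen would help the saddle point through partial conjugation with the nitrogen lone pair. The forecaster expected a barrier close to that of a plain phenyl group, with only a slight rise from the nitro group. The forecaster pictured C1 bridging C8 and N5 at the saddle point, with both distances stretched and C1 closer to C8. The forecaster concluded that bond breaking and bond forming should be equally advanced, and that the transition state should be central.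

The calculation takes up these points one at a time, and the height of the barrier comes at the head of them. Unless something else is named, an energy here is a free energy (low modes after Grimme, 1 atm) at ωB97M-V/def2-TZVP on geometries from B3LYP-D3(BJ)/def2-SVP in the gas phase, and a barrier is counted from the minimum at the reactant end of the path. With the saddle point and the minima on both sides kept as optimised at B3LYP-D3(BJ)/def2-SVP, the barrier in free energy (low modes after Grimme, 1 atm) above the minimum at the reactant end of the path in the gas phase comes to 37.0 kcal/mol at B3LYP-D3(BJ)/def2-SVP, 31.9 kcal/mol at M06-2X/def2-TZVP, 31.6 kcal/mol at ωB97X-D/6-311+G(d,p), 32.5 kcal/mol at ωB97X-D/def2-TZVP and 27.6 kcal/mol at ωB97M-V/def2-TZVP. The blind forecast of 28.5 kcal/mol for the barrier in free energy (low modes after Grimme, 1 atm) above the minimum at the reactant end of the path at ωB97M-V/def2-TZVP//B3LYP-D3(BJ)/def2-SVP in the gas phase was 0.9 kcal/mol too high, which counts as a hit.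

Dinitrogen, `N#N`, and the rearranged aryl product, `O=C=Nc1cccc(-c2ccc([N+](=O)[O-])cc2)c1`, stand at the other end of the path. The step as drawn carries a reaction energy of -59.6 kcal/mol in free energy (low modes after Grimme, 1 atm) between the minima at the two ends of the path at ωB97M-V/def2-TZVP//B3LYP-D3(BJ)/def2-SVP in the gas phase.

The saddle point itself comes next, and the optimised structure has a single imaginary frequency of 565i cm-1. The new bond to the migrating carbon is the natural place to begin on its geometry. Here the calculation has a C1-N5 distance of 2.12 Å at the transition state, set against a C1-N5 distance of 1.39 Å at the product end of the path. The blind forecast of 2.00 Å for C1-N5 at the transition state was 0.12 Å too short, which counts as a hit.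

The bond that the ring leaves is the next question. The computed structures give a C1-C8 distance of 1.49 Å at the reactant end of the path and a C1-C8 distance of 1.56 Å at the transition state. The forecast of 1.90 Å for C1-C8 was 0.34 Å too long.

The bond to the departing nitrogen remains. For it the path has an N5-N3 distance of 1.24 Å at the reactant end of the path and an N5-N3 distance of 1.78 Å at the transition state.

What remains is the look of the transition state, and for that the lengths need bond orders beside them. By bond order is meant the Wiberg bond order in the IAO basis, by charge the IAO charge, at B3LYP-D3(BJ)/def2-SVP. The saddle point carries a bond order of 0.18 for C1-N5 at the transition state, a bond order of 0.80 for C1-C8 and a bond order of 0.50 for N5-N3. Measured against the two ends of the path, C1-N5 stands at 16% of its change in bond order, C1-C8 stands at 22% of its change in bond order and N5-N3 stands at 65% of its change in bond order. The forecast that bond breaking and bond forming would be equally advanced does not hold: breaking is ahead, chiefly at N5-N3. On average the three forming and breaking bonds stand at 34% of their change in bond order.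

The motion across the saddle point tells the same kind of thing bond by bond: N5-N3 makes up 70% of the stretching of the three forming and breaking bonds in the imaginary mode, C1-N5 makes up 28% of the stretching of the three forming and breaking bonds in the imaginary mode and C1-C8 makes up 2% of the stretching of the three forming and breaking bonds in the imaginary mode. The path runs in one stage. Along the path N5-N3 changes before C1-N5, and along the path C1-C8 lags behind N5-N3.

As to the position of the saddle point on the path, the blind forecast that the transition state would be central does not hold: the saddle point is early.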